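The forecaster could see no number of the calculation; it could see the structures and the bonds that change. The reaction in question is `C[C:1]#[C:7][C@@H:6](C1CCCC1)[O:9][CH:8]=[CH2:2]>>C[C:1]([CH2:2][CH:8]=[O:9])=[C:7]=[CH:6]C1CCCC1`. On the left, C6 carries the cyclopentyl group and O9, and it is joined to C7 of the alkyne, whose other end, C1, bears the methyl group. O9 leads on to the vinyl group of C8 and C2. The chain C1, C7, C6, O9, C8, C2 thus links the two ends of the new bond. C2-C1 forms and O9-C6 breaks. On the right, C8-O9 has risen to a double bond, C2-C8 has dropped to a single bond, and C1, C7 and C6 make up the allene.

The step drawn here, read from left to right, is a propargyl Claisen-type [3,3]-sigmatropic rearrangement to an allene. In the computed transition state, the group on the carbon losing its bond to oxygen is pseudo-axial: seen along the breaking bond, it lies nearer than that carbon's hydrogen to the carbon beyond the oxygen; the pseudo-equatorial arrangement was not computed, so this barrier is that of the pseudo-axial arrangement alone and is not shown to be the reaction's lowest.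

Three things have to be known: how high the barrier is, how long the two bonds are at the transition state, and where that transition state sits. The forecaster reasoned that the secondary carbon C6 would carry partial positive character reasonably well. It judged that this would let the breaking bond stretch while the forming bond stayed long. The forecaster argued that the alkyne would have to bend toward the allene geometry at some cost. It concluded that this cost and the help from C6 would leave the barrier near the upper end of what ordinary ether-to-carbonyl rearrangements show. The forecaster expected the carbonyl to give a strong driving force, and it inferred a transition state that would be central.

Now the calculation. Does one transition state join the two ends? The path has a single stage, and the transition state has a single imaginary frequency of 432i cm-1.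

How high is the climb? Energies are given in electronic energy at ωB97M-V/def2-TZVP//B3LYP-D3(BJ)/def2-SVP in the gas phase, unless something else is named, and a barrier is counted from the reactant at its lowest located minimum. Between the two sides the calculation has a reaction energy of -16.7 kcal/mol in electronic energy between the separate, relaxed molecules of the two sides at ωB97M-V/def2-TZVP//B3LYP-D3(BJ)/def2-SVP in the gas phase. The climb from the reactant comes out as a barrier of 33.9 kcal/mol in electronic energy above the reactant at its lowest located minimum at ωB97M-V/def2-TZVP//B3LYP-D3(BJ)/def2-SVP in the gas phase. The blind forecast of 30.0 kcal/mol for the barrier in electronic energy above the reactant at its lowest located minimum at ωB97M-V/def2-TZVP//B3LYP-D3(BJ)/def2-SVP in the gas phase was 3.9 kcal/mol too low.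

How long is the forming bond? The path ends with C2-C1 measuring 1.52 Å at the product end of the path, and the optimised structure of the transition state has C2-C1 measuring 2.31 Å at the transition state. The forecast of 2.25 Å for C2-C1 was 0.06 Å too short, which counts as a hit.

And the breaking bond? The path opens with O9-C6 measuring 1.43 Å at the reactant end of the path, and the transition state shows O9-C6 measuring 1.90 Å at the transition state. The forecast of 1.95 Å for O9-C6 was 0.05 Å too long, which counts as a hit.

A length needs a second measure beside it: the bond orders are of Wiberg's kind, in the IAO basis and the charges are IAO charges, at B3LYP-D3(BJ)/def2-SVP. What of the other bonds of the ring? The transition state has a C8-O9 bond order of 1.37 at the transition state and a C6-C7 bond order of 1.35. Beside these stand a C2-C8 bond order of 1.54 and a C7-C1 bond order of 2.41.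

What does the imaginary mode move? Of the stretching of the two forming and breaking bonds in the imaginary mode, C2-C1 makes up 58%, and of the stretching of the two forming and breaking bonds in the imaginary mode, O9-C6 makes up 42%.

Where, then, does the transition state sit? The forming bond shows a C2-C1 bond order of 0.28 at the transition state, and the breaking bond shows an O9-C6 bond order of 0.44. C2-C1 stands at 28% of its change in bond order, and O9-C6 stands at 52% of its change in bond order. On average the two forming and breaking bonds stand at 40% of their change in bond order. The blind forecast that the transition state would be central holds: the transition state is central.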